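`COC(=O)[c:2]1c(=O)o[cH:6][cH:8][cH:5]1.CO[C:1](C)=[CH2:4]`

Start with what the drawing gives you. In the six-membered ring, C2 carries the ester group and stands next to the ring carbonyl carbon, while C6 carries a hydrogen and is bound to the ring oxygen. In the partner, C1 carries a methoxy group and a methyl group, and C4 is a methylene end. Here is the step as drawn: `COC(=O)[c:2]1c(=O)o[cH:6][cH:8][cH:5]1.CO[C:1](C)=[CH2:4]>>COC(=O)[C@:2]12C(=O)O[C@H:6]([CH:8]=[CH:5]1)[C@@:1](C)(OC)[CH2:4]2`. As drawn, from left to right, this step is a Diels-Alder reaction of a 2-pyrone with an alkene. Two bonds form, C2-C4 and C6-C1, so C2 and C6 end up linked through C4 and C1. C4-C1 drops to a single bond, and C5-C8 rises to a double bond.

What would one expect from these groups? The forecaster reasoned that the ring, with its carbonyl and ester group, would be poor in electrons, and that the methoxy group would push density onto C4. The forecaster expected C4 to reach for C2 because negative charge building up there would be spread over the ester group and the ring carbonyl, but this premise is mistaken: it is attack at C6 that puts such charge on C2, so those groups make C6 the electrophilic end. From that mistaken premise, the forecaster expected C6-C1 to gain least from the charge transfer, so C2-C4 should run ahead of it. It expected no intermediate between the two bond formations, so the path should pass one saddle in a single stage. The transition state should sit roughly midway. The forecaster reasoned that charge transfer should lower the barrier; it reasoned that the lost stabilisation of the ring and the lost conjugation of the ester group should raise it.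

Now follow the path yourself, and keep two conventions in mind. Unless something else is named, an energy here is an electronic energy at B3LYP-D3(BJ)/def2-SVP in the gas phase, and a barrier is counted from the complex of the two partners. Also, by bond order is meant the Wiberg bond order in the IAO basis, by charge the IAO charge.

How long are C2-C4 and C6-C1 on the way up? 3% into the stretch of the path in which the bonds change, the electronic energy at B3LYP-D3(BJ)/def2-SVP in the gas phase stands at 14.6 kcal/mol above the complex of the two partners; C2-C4 is 2.59 Å long (bond order 0.06), C6-C1 is 2.63 Å long (0.05).

Where does the transition state lie? The transition state lies at 50% of the stretch of the path in which the bonds change. The blind forecast that the transition state would be central holds: judged by how far the bond changes have come at the transition state, 44% on average (under 40% early, over 60% late), the transition state is central; the per cent of the stretch says where it lies on the way, which is another measure.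

How high is it? The calculation gives a barrier of 32.6 kcal/mol in electronic energy above the complex of the two partners at ωB97M-V/def2-TZVP//B3LYP-D3(BJ)/def2-SVP in the gas phase. The path's own energies give a barrier of 30.4 kcal/mol in electronic energy above the complex of the two partners at B3LYP-D3(BJ)/def2-SVP in the gas phase. The blind forecast of 19.0 kcal/mol for the barrier in electronic energy above the complex of the two partners at B3LYP-D3(BJ)/def2-SVP in the gas phase lies 11.4 kcal/mol under the calculated value.

Do C2-C4 and C6-C1 change one after the other? C2-C4 and C6-C1 are about equally far along at the transition state. Along the stretch, C2-C4 is half changed at 54% of the stretch of the path in which the bonds change, and C6-C1 is half changed at 54% of that stretch. The blind forecast that C2-C4 would change before C6-C1 along the path stays open: the calculation does not settle it. On the shape of the path: the forecast that the path would run in one stage holds: along the path the bonds change in one stage.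

Now look once more at C2-C4 and C6-C1, and at the energy that goes with them. 97% into the stretch of the path in which the bonds change, the electronic energy at B3LYP-D3(BJ)/def2-SVP in the gas phase stands at 2.0 kcal/mol above the complex of the two partners; C2-C4 is 1.73 Å long (bond order 0.87), C6-C1 is 1.64 Å long (0.89). The point at 97% of that stretch is not the path's end: its energy stands 9.9 kcal/mol above the minimum at the product end of the path. The step carries a -7.9 kcal/mol reaction energy in electronic energy between the minima at the two ends of the path at B3LYP-D3(BJ)/def2-SVP in the gas phase. On the same geometries the more reliable ωB97M-V/def2-TZVP gives this step a reaction energy of -16.3 kcal/mol.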